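Let us start at the reactant end of the path, where every bond is still as drawn. You have `C=C(O)[CH:2]([C-:8]=[NH2+:5])[NH2:4]` in front of you. Read off the connections. C2 is a carbon that bears one hydrogen, the amino group N4, the enol fragment with its hydroxyl group and its methylene end, and the carbon C8. C8 carries a formal negative charge and is drawn with a double bond to N5, a nitrogen with two hydrogens and a formal positive charge. Now look at the product, `C=C(O)[CH:2]=[C:8]([NH2:4])[NH2:5]`. Where has the amino group gone? It stands on C8, next to N5, and C2 is left with a double bond to C8.

So you can write down the changes yourself. C8-N4 forms. N4-C2 breaks. In the drawing, C8-N5 drops to a single bond, and C8-C2 rises to a double bond. The amino nitrogen moves from one carbon to its neighbour, and the three atoms C2, C8 and N4 are the reacting atoms, which form a ring of three atoms at the transition state.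

What is open? Three things. Does N4 let go of C2 while it takes hold of C8, or does one of these events come ahead of the other? Where along the path does the transition state lie? And how high is the barrier?

Two conventions are needed to follow the path. For the bonds, bond orders are Wiberg bond orders in the IAO basis. For the energies, what follows is electronic energy at B3LYP-D3(BJ)/def2-SVP in the gas phase wherever nothing else is named, with each barrier counted from the minimum at the reactant end of the path.

Now walk along with me and keep your eye on the nitrogen N4 and its two carbon partners. How close has it come to C8, and how does its old link to C2 stand? Take a point in the opening part of the stretch: at 24% of the stretch of the path in which the bonds change the electronic energy at B3LYP-D3(BJ)/def2-SVP in the gas phase is 16.8 kcal/mol above the minimum at the reactant end of the path, with C8-N4 at 1.91 Å (bond order 0.34), N4-C2 at 1.49 Å (0.93).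

What do you look at next? The same two distances and the same two bond orders, but at a point close to the top of the energy profile. There the computed path shows that at 75% of that stretch the energy is 41.2 kcal/mol, with C8-N4 at 1.45 Å (bond order 0.99), N4-C2 at 1.84 Å (0.56). Compare the two pairs of values for yourself and see which of the two bonds has moved between the points.

Where is the transition state itself? In the calculation, the transition state comes at 74% of the stretch of the path in which the bonds change.

Do the two bonds change as a pair, then, or in sequence? As for that, along the path C8-N4 changes before N4-C2.

That leaves the height of the climb. How much energy does the migration of the amino group cost? The path you have just walked has a barrier in electronic energy above the minimum at the reactant end of the path at B3LYP-D3(BJ)/def2-SVP in the gas phase that comes to 41.3 kcal/mol. And with a second method on the same geometries? A single-point evaluation yields a barrier in electronic energy above the minimum at the reactant end of the path at ωB97M-V/def2-TZVP//B3LYP-D3(BJ)/def2-SVP in the gas phase that comes to 46.4 kcal/mol.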